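The bonds to make and break are read from `Cc1cn(C)[n:3][cH:4]1>>Cc1[cH+]n(C)[nH:3][c-:4]1`: N3-H4 forms and C4-H4 breaks. The steps of one class all share one pattern of changing bonds between the same elements; in this step a hydrogen-nitrogen bond forms and a carbon-hydrogen bond breaks; the members are steps that start from one molecule, taken from two public data sets and computed anew. In the steps of one class the same bonds change and the same ones share an atom; the members have at most 9 non-hydrogen atoms. The reactant is a dimethylpyrazole, a five-membered ring of three carbon atoms and two adjacent nitrogen atoms. One methyl group stands on the ring nitrogen bonded to N3, and the other on the ring carbon bonded to C4. N3 is the second ring nitrogen; as drawn it carries no hydrogen and no substituent, and its two ring neighbours are the methylated nitrogen and C4. C4 is a ring carbon that carries H4 as its only substituent, and its ring neighbours are N3 and the methylated carbon. Neither reacting atom carries a formal charge in the reactant, and the fifth ring atom, the remaining carbon, bears one hydrogen and links the methylated carbon to the methylated nitrogen. What is new in the product is the former H4 on N3 and a bare C4, which has no hydrogen and carries a formal negative charge. The remaining ring carbon carries a formal positive charge. Both barriers are electronic energies in the gas phase, counted from the minimum at the reactant end of the path, on geometries from B3LYP-D3(BJ)/def2-SVP. 82.2 kcal/mol at B3LYP-D3(BJ)/def2-SVP, 79.9 kcal/mol at ωB97M-V/def2-TZVP: this step's barrier moves by -2.3 kcal/mol between the two. In its class, 223 steps computed alike, the same change comes to -0.8 kcal/mol in the median and to between -2.2 kcal/mol and +1.9 kcal/mol in eight of ten: this step lies under the lower end of that span. Here the allowance outweighs the class's median move, -0.8 kcal/mol; the barrier at ωB97M-V/def2-TZVP of a next step computed alike is estimated by its barrier at B3LYP-D3(BJ)/def2-SVP with the class's median added, give or take 2.7 kcal/mol: eight of ten or more of the counted steps lay inside. For this step the sum of 82.2 kcal/mol and the median is 81.4 kcal/mol; the barrier at ωB97M-V/def2-TZVP is 79.9 kcal/mol, 1.5 kcal/mol away, within the allowance; without the median the distance is 2.3 kcal/mol; the allowance is the longer of the span's two sides from the median, so a step beyond the end nearer the median can still lie within the allowance. This step belongs to the 223 steps counted.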